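Start with the drawn structures. The methyl member is `C[c:3]1[cH:8][c:6]([OH:5])[n:1][nH:7]1`, the hydrogen member is `[OH:5][c:6]1[cH:8][cH:3][nH:7][n:1]1`. Both are five-membered rings with a hydroxyl group on C6, a ring nitrogen N1 next to it, and N7 carrying a hydrogen. The labelled reaction of the methyl member is `C[c:3]1[cH:8][c:6]([OH:5])[n:1][nH:7]1>>C[C:3]([CH:8]=[C:6]=[N:1][OH:5])=[NH:7]`. Three bonds are made or unmade: O5-N1 forms, C6-O5 breaks and N1-N7 breaks, and the ring opens to a chain, `C[C:3](=[NH:7])[CH:8]=[C:6]=[N:1][OH:5]` or `[NH:7]=[CH:3][CH:8]=[C:6]=[N:1][OH:5]`. The varied group sits on C3. C3 itself keeps all its neighbours, but it is joined to N7, one end of the nitrogen-nitrogen bond that is given up, and it ends as the carbon of the imine.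

What would one expect from that placement? The forecaster reasoned that the methyl group acts only indirectly, and it reasoned that two effects would oppose each other. It thought the methyl group would steady the intact ring somewhat. It also thought that C3 would take on imine character at the transition state, where an alkyl group should help. The forecaster judged that the second effect would outweigh the first, so the methyl member should have the easier climb. The gap was expected to stay small, since the forecaster pictured the group as remote from the migrating oxygen.

Now to the energies: unless something else is named, an energy here is an electronic energy at ωB97M-V/def2-TZVP on geometries from B3LYP-D3(BJ)/def2-SVP in the gas phase, and a barrier is counted from the minimum at the reactant end of the path. The calculation gives a clear order, as the blind forecast that the methyl member would have the lower barrier holds: the barrier in electronic energy above the minimum at the reactant end of the path at ωB97M-V/def2-TZVP//B3LYP-D3(BJ)/def2-SVP in the gas phase for the hydrogen member, 111.8 kcal/mol, is higher than that for the methyl member, 110.7 kcal/mol. Set side by side, the barrier in electronic energy above the minimum at the reactant end of the path at ωB97M-V/def2-TZVP//B3LYP-D3(BJ)/def2-SVP in the gas phase of the methyl member lies 1.1 kcal/mol below that of the hydrogen member. On the size of that difference, the blind forecast of 1.5 kcal/mol for the gap by which the methyl member would lie below the other, both barriers taken in electronic energy above the minimum at the reactant end of the path at ωB97M-V/def2-TZVP//B3LYP-D3(BJ)/def2-SVP in the gas phase, came out 0.4 kcal/mol too large, which counts as a hit.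

Next the two transition states, bond by bond. C3 is attached to N7. N1-N7 is the bond to ask about at the start, and the calculation finds that N1-N7 at the transition state of the hydrogen member, 3.44 Å, is longer than that bond at the transition state of the methyl member, 3.37 Å. For the bond that the oxygen makes, O5-N1 at the transition state of the hydrogen member, 1.60 Å, and that bond at the transition state of the methyl member, 1.60 Å, are about the same. For the bond that the oxygen gives up, O5-C6 at the transition state of the hydrogen member, 1.65 Å, and C6-O5 at the transition state of the methyl member, 1.66 Å, are about the same.

How far along are these bonds? Here by bond order is meant the Wiberg bond order in the IAO basis, at B3LYP-D3(BJ)/def2-SVP. By that count, the mean share of their change in bond order that the three forming and breaking bonds have made at the transition state of the hydrogen member, 76%, and that at the transition state of the methyl member, 76%, are about the same, and the transition state is late in both members. Within the methyl member, at the transition state of the methyl member, N1-N7 is further along than O5-N1, and at the transition state of the methyl member, N1-N7 is further along than C6-O5. Within the hydrogen member, N1-N7 is further along than O5-N1 at the transition state of the hydrogen member, and at the transition state of the hydrogen member, O5-C6 is less advanced than O5-N1. On how evenly the bonds change, the synchronicity at the transition state of the hydrogen member, 0.84, and that at the transition state of the methyl member, 0.85, are about the same. At the far end of the path the calculation finds that the reaction energy in electronic energy between the minima at the two ends of the path at ωB97M-V/def2-TZVP//B3LYP-D3(BJ)/def2-SVP in the gas phase for the methyl member, 68.3 kcal/mol, is lower than that for the hydrogen member, 69.7 kcal/mol.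

Which distance at the transition state goes with the barrier in this pair?

In this pair the lower barrier in electronic energy above the minimum at the reactant end of the path at ωB97M-V/def2-TZVP//B3LYP-D3(BJ)/def2-SVP in the gas phase goes with the shorter N1-N7 distance at the transition state.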